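`Fc1cc(F)cc([C:8]([CH:5]=[C:3]=[O:10])=[O:7])c1.C[C:1]#[CH:6]`

Notes to self, starting from the drawing. C8 carries a phenyl ring with two fluorines on it and a doubly bonded O7. Next to it, C5 carries one hydrogen and is doubly bonded to C3, and C3 is doubly bonded to O10 in turn. In the other molecule, C1 carries a methyl group, C6 carries one hydrogen, and a triple bond joins the two. The step as drawn: `Fc1cc(F)cc([C:8]([CH:5]=[C:3]=[O:10])=[O:7])c1.C[C:1]#[CH:6]>>C[c:1]1[c:3](=[O:10])[cH:5][c:8](-c2cc(F)cc(F)c2)[o:7][cH:6]1`. The step drawn here, read from left to right, is a [4+2] cycloaddition of an alpha-oxoketene with an alkyne to a 4H-pyran-4-one.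

Left side: the alpha-oxoketene `[O:10]=[C:3]=[CH:5][C:8](=[O:7])c1cc(F)cc(F)c1`, whose reacting chain runs O7, C8, C5, C3, and propyne, `[CH:6]#[C:1]C`, a terminal alkyne with C6 as its open end. Right side: one molecule, `C[c:1]1[cH:6][o:7][c:8](-c2cc(F)cc(F)c2)[cH:5][c:3]1=[O:10]`, built on a six-membered ring with one oxygen in it. Two new bonds close that ring. O7-C6 forms, joining the oxygen on C8 to the hydrogen-bearing alkyne carbon. C3-C1 forms, joining the central ketene carbon to the methyl-bearing alkyne carbon. No link between two atoms is gone. The other changes in the drawing: O7-C8 drops to a single bond, C8-C5 rises to a double bond, C5-C3 drops to a single bond, and C6-C1 drops to a double bond. In the product, the methyl group stands on the ring carbon next to the one bearing O10, and the hydrogen on C6 stands on the ring carbon next to O7.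

The comparison is of electronic energies in the gas phase; one set of geometries, optimised at B3LYP-D3(BJ)/def2-SVP, serves both levels; reaction energies are differences between the separate, relaxed molecules of the two sides. At B3LYP/def2-SVP this step's reaction energy is -56.6 kcal/mol; at B3LYP-D3(BJ)/def2-SVP it is -62.7 kcal/mol; that is a shift of -6.1 kcal/mol. Within the class, over 277 counted steps, the shift has its median at -6.0 kcal/mol; -7.2 kcal/mol to -4.8 kcal/mol holds eight of ten; this step is among those counted and lies inside that span. On a further step of the class, the class's rule gives its reaction energy at B3LYP-D3(BJ)/def2-SVP as the one at B3LYP/def2-SVP less 6.0 kcal/mol, allowing 1.2 kcal/mol, that span's farthest reach from its median; that margin is on the change of level alone. For this step the rule yields -56.6 kcal/mol less 6.0 kcal/mol, that is -62.6 kcal/mol; at B3LYP-D3(BJ)/def2-SVP the calculation gives -62.7 kcal/mol; 0.1 kcal/mol apart, inside the margin. B3LYP-D3(BJ)/def2-SVP puts this step's reaction energy too low: on the same geometries ωB97M-V/def2-TZVP gives -55.6 kcal/mol.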